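`Cl[C:2]#[N+:7][O-:3].COC[C:1](C(F)F)=[O:6]`

Notes to self, one change in a ring closure. What stays the same in both reactions is the partner `COC[C:1](=[O:6])C(F)F`: a ketone, C1 double-bonded to O6, with a methoxymethyl arm and a difluoromethyl group on C1. Also the same is the chain C2, N7, O3 of the other molecule, with the positive formal charge on N7 and the negative one on O3. The chloro reaction as drawn: `Cl[C:2]#[N+:7][O-:3].COC[C:1](C(F)F)=[O:6]>>COC[C@@:1]1(C(F)F)[O:3][N:7]=[C:2](Cl)[O:6]1`. The hydrogen reaction as drawn: `[CH:2]#[N+:7][O-:3].COC[C:1](C(F)F)=[O:6]>>COC[C@@:1]1(C(F)F)[O:3][N:7]=[CH:2][O:6]1`. Reading across the arrow, C2-O6 forms and O3-C1 forms in the same step. O6-C1 drops to a single bond, and C2-N7 is drawn triple on the left and double on the right. C1, O3, N7, C2 and O6 end up in a five-membered ring.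

The one difference is the group on C2: `[CH:2]#[N+:7][O-:3]` carries a hydrogen there and `[O-:3][N+:7]#[C:2]Cl` a chlorine. The change sits right on a reacting atom, C2, which gains the bond to O6. Open questions for this pair: how high is the barrier in each member? What happens at C2-O6, the bond on the changed atom? What happens at O3-C1, the bond away from it? Where does each reaction end?

Convention for the energies in these notes: energies are given in electronic energy at ωB97M-V/def2-TZVP//B3LYP-D3(BJ)/def2-SVP in the gas phase, unless something else is named, and a barrier is counted from the separated molecules. In the calculation, from the hydrogen member to the chloro member the barrier in electronic energy above the separated molecules at ωB97M-V/def2-TZVP//B3LYP-D3(BJ)/def2-SVP in the gas phase goes down by 6.0 kcal/mol, from 12.8 kcal/mol to 6.8 kcal/mol. A second pair, for reference: the barrier in electronic energy above the separated molecules at B3LYP-D3(BJ)/def2-SVP in the gas phase for the chloro member, 4.1 kcal/mol, is lower than that for the hydrogen member, 10.3 kcal/mol.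

Now the transition states, one bond at a time, starting at the changed atom with C2-O6. For progress along a bond, bond orders are Wiberg bond orders in the IAO basis, at B3LYP-D3(BJ)/def2-SVP. How long is it, and how far has it come in each member? The hydrogen member shows lengths of 1.99 Å for C2-O6 and 2.08 Å for O3-C1 at the transition state of the hydrogen member, and the chloro member has lengths of 2.02 Å for C2-O6 and 2.16 Å for O3-C1 at the transition state of the chloro member. The two members are about the same in the C2-O6 distance, the share of its change in bond order that C2-O6 has made and the share of its change in bond order that O3-C1 has made, all at the transition state.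

Within each member, how do the two new bonds stand against each other? At the transition state of the hydrogen member, O3-C1 and C2-O6 are about equally far along. Likewise, O3-C1 and C2-O6 are about equally far along at the transition state of the chloro member. Placing the saddle point on the path, the transition state is early in both members.

Where does each reaction land once the ring is closed? Comparing the two ends of the step, the reaction energy in electronic energy between the separate, relaxed molecules of the two sides at ωB97M-V/def2-TZVP//B3LYP-D3(BJ)/def2-SVP in the gas phase for the chloro member, -50.3 kcal/mol, is lower than that for the hydrogen member, -41.6 kcal/mol.

Back to O3-C1, the bond away from the changed atom. Comparing the optimised structures, O3-C1 at the transition state of the chloro member, 2.16 Å, is longer than that bond at the transition state of the hydrogen member, 2.08 Å. Does the barrier go along with this distance?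

In this pair the lower barrier in electronic energy above the separated molecules at ωB97M-V/def2-TZVP//B3LYP-D3(BJ)/def2-SVP in the gas phase goes with the longer O3-C1 distance at the transition state.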